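The forecaster saw the structures, the bonds that change, the level and the medium, and no number from the calculation at all. The reaction as drawn is `C[C@H:7](C1CCC1)[OH:3].COC[CH:6]=[O:4]>>C[C:7](C1CCC1)=[O:3].COC[CH2:6][OH:4]`. As drawn, from left to right, this step is an uncatalysed transfer of two hydrogens from an alcohol to a carbonyl group. Partner A is `C[C@@H:7]([OH:3])C1CCC1`, which bears O3, H7, C7 and H3, and partner B is `COC[CH:6]=[O:4]`, which bears O4 and C6.

Reading the drawing is plain work. In partner A, C7 carries a methyl group, a cyclobutyl ring, H7 and the oxygen O3, and O3 carries H3. The ring in that molecule has four carbons. In partner B, C6 is the aldehyde carbon, double-bonded to O4, and it also carries a methoxymethyl group. H7 moves from C7 to C6, and H3 moves from O3 to O4. H7-C7 and O3-H3 break; H7-C6 and H3-O4 form. C7-O3 rises to a double bond, and C6-O4 drops to a single bond. The drawn products are the ketone `CC(=O)C1CCC1` and the primary alcohol `COCCO`. What the drawing leaves open is how hard the step is and what its transition state looks like.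

The forecaster reasoned that the two hydrogens would travel through one cyclic arrangement of atoms. It reasoned that a direct transfer with no metal to bind both oxygens would cost energy. The forecaster expected the hydride to leave a carbon that would be only modestly activated. The forecaster thought that the methyl and cyclobutyl groups on C7 would help a little by stabilizing positive character there. It thought that the methoxymethyl group on C6 would make the aldehyde carbon a slightly better hydride acceptor. The forecaster concluded that neither effect would be large. The forecaster guessed one figure for the barrier above the complex of the two partners. The forecaster expected a small downhill tilt in the overall energy because a ketone should be stabilized by two alkyl groups better than an aldehyde by one. That tilt should place the transition state close to the middle, and the forecaster judged it central. The forecaster pictured H7 between C7 and C6 with the new bond to C6 somewhat longer than the old bond to C7. It reasoned that the proton would trail the hydride. The forecaster expected O3-H3 to be stretched and still unbroken.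

For the energies that come next, what follows is free energy (harmonic, 1 M) at M06-2X/def2-TZVP on geometries from B3LYP-D3(BJ)/def2-SVP in the gas phase, with each barrier counted from the complex of the two partners, wherever nothing else is named. The saddle point has a single imaginary frequency of 1421i cm-1, and the path runs in one stage. The first climb to read is a barrier of 13.4 kcal/mol in electronic energy above the separated molecules at B3LYP-D3(BJ)/def2-SVP in the gas phase. Next comes a barrier of 26.2 kcal/mol in free energy (harmonic, 1 M) above the complex of the two partners at M06-2X/def2-TZVP//B3LYP-D3(BJ)/def2-SVP in the gas phase. The blind forecast of 34.0 kcal/mol for the barrier in free energy (harmonic, 1 M) above the complex of the two partners at M06-2X/def2-TZVP//B3LYP-D3(BJ)/def2-SVP in the gas phase came out 7.8 kcal/mol too high.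

Over the whole step the balance is a reaction energy of -6.1 kcal/mol in free energy (harmonic, 1 M) between the minima at the two ends of the path at M06-2X/def2-TZVP//B3LYP-D3(BJ)/def2-SVP in the gas phase. A chemist then asks what each molecule pays to get into shape. The electronic distortion energy of partner B at B3LYP-D3(BJ)/def2-SVP in the gas phase, 15.4 kcal/mol, is smaller than that of partner A, 42.0 kcal/mol. Against that price stands an electronic interaction energy of -43.9 kcal/mol between the two distorted partners at the transition state at B3LYP-D3(BJ)/def2-SVP in the gas phase. On the orbital side, the gap from the HOMO of partner B to the LUMO of partner A at B3LYP-D3(BJ)/def2-SVP, 8.3 eV, is larger than the gap from the HOMO of partner A to the LUMO of partner B at B3LYP-D3(BJ)/def2-SVP, 6.3 eV.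

Now the moving hydrogens, starting with H7. The starting structure has an H7-C7 distance of 1.11 Å at the reactant end of the path. The optimised saddle point then shows an H7-C7 distance of 1.36 Å at the transition state and an H7-C6 distance of 1.32 Å. The forecast of 1.42 Å for H7-C6 came out 0.10 Å too long, which counts as a hit.

H3 is the other hydrogen to look at. Its old bond starts out with an O3-H3 distance of 0.97 Å at the reactant end of the path. Then come an H3-O4 distance of 1.24 Å at the transition state and an O3-H3 distance of 1.15 Å. The forecast of 1.20 Å for O3-H3 came out 0.05 Å too long, which counts as a hit.

The motion over the top is shared out among the four bonds. H3-O4 makes up 32% of the stretching of the four forming and breaking bonds in the imaginary mode, and O3-H3 makes up 28% of the stretching of the four forming and breaking bonds in the imaginary mode. H7-C7 makes up 21% of the stretching of the four forming and breaking bonds in the imaginary mode, and H7-C6 makes up 18% of the stretching of the four forming and breaking bonds in the imaginary mode. Along the path H7-C7 and O3-H3 change together.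

Charges are IAO charges and bond orders are Wiberg bond orders in the IAO basis, at B3LYP-D3(BJ)/def2-SVP. The carbon end of the transfer gives H7-C7 with a bond order of 0.43 at the transition state and H7-C6 with a bond order of 0.48. The oxygen end gives O3-H3 with a bond order of 0.48 and H3-O4 with a bond order of 0.39. The two carbon-oxygen bonds show C7-O3 with a bond order of 1.26 and C6-O4 with a bond order of 1.32. H7-C7 stands at 53% of its change in bond order, and H7-C6 stands at 52% of its change in bond order. At the transition state, H7-C7 and H7-C6 are about equally far along. O3-H3 stands at 44% of its change in bond order at the transition state, and H3-O4 stands at 44% of its change in bond order. At the transition state, H3-O4 and O3-H3 are about equally far along. The four forming and breaking bonds have made 48% of their change in bond order on average at the transition state. The blind forecast that the transition state would be central holds: the transition state is central.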